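Question: for the fragmentation `[H]/N=[C:8](/C)[NH:3][CH2:9]N>>[H]/[N:3]=[CH:9]\N.[H]/N=[CH:8]/C`, which bonds change, how far has each come at the saddle point, and how high is the barrier?

The answer begins with the drawn structures. The reactant `[H]/N=[C:8](/C)[NH:3][CH2:9]N` has a central nitrogen, N3, which carries one hydrogen and sits between two carbons. On one side is C8, which bears a methyl group and is doubly bonded to an imine nitrogen. On the other side is C9, a methylene carbon that bears an amino group and two hydrogens, one of them H9. The products are `[H]/[N:3]=[CH:9]\N`, which keeps N3, C9 and the amino group, and `[H]/N=[CH:8]/C`, which keeps C8, its methyl group and its imine nitrogen.

Setting the two sides next to each other gives the list of changes. C9-H9 breaks and C8-H9 forms, so H9 changes its carbon partner. N3-C8 breaks, which divides the molecule in two. C9-N3 rises to a double bond. The atoms C8, N3, C9 and H9 make a ring of four atoms at the transition state.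

From the structures alone, a forecaster expected a costly step. The forecaster reasoned that a hydrogen shift over four centres is poorly aligned, and it reasoned that the lone pair on N3 would give up its delocalisation toward C8. It thought that the hydrogen would change carbons with scant help from polarity. The forecaster argued that the amino group on C9 should support positive character developing there, so the barrier should stay under the crudest estimate. On geometry, the forecaster assumed that the fragments must separate before C8 could accept the hydrogen, so it expected a strongly stretched N3-C8 distance. The hydrogen was expected to sit roughly between its two carbons. The forecaster concluded that the breaking of N3-C8 would be further advanced than the forming of C8-H9.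

Now the saddle point itself. The calculation gives 1.30 Å for C8-H9 and 1.79 Å for C9-H9 and 1.50 Å for N3-C8 at the transition state. H9 thus lies further toward C8 than the forecaster expected in placing it roughly between its two carbons. On the forming bond to hydrogen: the forecast of 1.42 Å for C8-H9 is 0.12 Å longer than the calculated value and counts as a hit. On the bond that divides the molecule: the forecast of 1.92 Å for N3-C8 is 0.42 Å longer than the calculated value.

How far has each bond changed? A word on the measures used: the bond orders are of Wiberg's kind, in the IAO basis and the charges are IAO charges, at B3LYP-D3(BJ)/def2-SVP on the data set's geometries. For the two bonds to hydrogen, C8-H9 has made 61% of its change in bond order at the transition state, and C9-H9 has made 75% of its change in bond order. For the carbon-nitrogen bond, N3-C8 has made 23% of its change in bond order. The calculation also gives a C9-N3 bond order of 1.19. On the two bonds at C8: the blind forecast that N3-C8 would be further along than C8-H9 at the transition state does not hold: at the transition state, C8-H9 is further along than N3-C8. On the breaking pair, C9-H9 is further along than N3-C8 at the transition state. Over the whole set, on average the three forming and breaking bonds stand at 53% of their change in bond order at the transition state, and the saddle point is central. The spread among the bonds is expressed by a synchronicity of 0.72 at the transition state.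

Does H9 carry charge in the four-membered ring? The calculation gives a charge of -0.02 e on H9 at the transition state, with a charge of 0.10 e on C9 and a charge of 0.19 e on C8.

Last come the energies, and their convention is this: what follows is electronic energy at B3LYP-D3/TZVP in the gas phase wherever nothing else is named, with each barrier counted from the reactant as the data set optimised it on its own. The saddle point and the energies, at B3LYP-D3/TZVP, come from the RGD1 data set, which assigned the saddle point to this reaction with a trained classifier and reports no path followed from it at a DFT level; ours, on the data set's geometries, are the bond orders and charges, at B3LYP-D3(BJ)/def2-SVP. The calculation gives a barrier in electronic energy at B3LYP-D3/TZVP in the gas phase (above the reactant as the data set optimised it on its own) that comes to 81.2 kcal/mol. On the barrier height: the blind forecast of 68.0 kcal/mol for the barrier in electronic energy at B3LYP-D3/TZVP in the gas phase (above the reactant as the data set optimised it on its own) lies 13.2 kcal/mol under the calculated value. Comparing the two sides, the calculation gives a 19.8 kcal/mol reaction energy in electronic energy at B3LYP-D3/TZVP in the gas phase (between the molecules of the two sides, each as the data set optimised it on its own). For the back reaction of the two products, the calculation gives a 61.4 kcal/mol reverse barrier in electronic energy at B3LYP-D3/TZVP in the gas phase (above the separate products, each as the data set optimised it on its own).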